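`COC[NH2+:8][BH3-:4].C1C[C:2](=[O:9])C1`

What sits on the reacting atoms? N8 bears a methoxymethyl group, H8, a second hydrogen and B4, and it carries a formal positive charge. B4 bears H4 and two further hydrogens, with a formal negative charge. C2 is the carbonyl carbon of a four-membered ring, doubly bonded to O9 and flanked by two ring methylene groups. The reaction as drawn is `COC[NH2+:8][BH3-:4].C1C[C:2](=[O:9])C1>>COC[NH:8][BH2:4].C1C[CH:2]([OH:9])C1`. As drawn, from left to right, this step is a transfer of two hydrogens from an amine borane to a carbonyl group. What must change? B4-H4 and H8-N8 break, H4-C2 and H8-O9 form, and C2-O9 drops to a single bond.

What could be said before any calculation? The forecaster reasoned that the methoxymethyl group would make H8 more acidic and H4 a little less hydridic. It reasoned that these two effects would roughly cancel. The hydride transfer to C2 was expected to be the harder part. The four-membered ring should make C2 more electrophilic and trim the barrier slightly. The forecaster expected the whole step to be clearly exothermic. It reasoned that going from trigonal to tetrahedral carbon at C2 would add to that release.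

Before a number can mean anything, the terms of the count have to be fixed. The setting, unless another is named: electronic energy, ωB97M-V/def2-TZVP//B3LYP-D3(BJ)/def2-SVP, the gas phase, with a barrier measured from the separated molecules. How high, then, is the saddle point? The calculation finds a barrier of 8.6 kcal/mol at ωB97M-V/def2-TZVP//B3LYP-D3(BJ)/def2-SVP in the gas phase, in electronic energy, above the separated molecules. The blind forecast of 22.0 kcal/mol for the barrier in electronic energy above the separated molecules at ωB97M-V/def2-TZVP//B3LYP-D3(BJ)/def2-SVP in the gas phase proved 13.4 kcal/mol too high.

Does that number stay put when the kind of energy changes? With zero-point energy the answer is a barrier of 8.3 kcal/mol at ωB97M-V/def2-TZVP//B3LYP-D3(BJ)/def2-SVP in the gas phase, in electronic energy with zero-point energy, above the separated molecules. Enthalpy comes to a barrier of 7.3 kcal/mol at ωB97M-V/def2-TZVP//B3LYP-D3(BJ)/def2-SVP in the gas phase, in enthalpy, above the separated molecules. What happens in free energy? The harmonic treatment yields a barrier of 21.5 kcal/mol at ωB97M-V/def2-TZVP//B3LYP-D3(BJ)/def2-SVP in the gas phase, in free energy (harmonic, 1 atm), above the separated molecules. With the low modes after Grimme, the figure is a barrier of 21.6 kcal/mol at ωB97M-V/def2-TZVP//B3LYP-D3(BJ)/def2-SVP in the gas phase, in free energy (low modes after Grimme, 1 atm), above the separated molecules. A standard state says at what pressure or concentration each molecule is counted, and for dissolved molecules the reference is a fixed molar concentration in place of a fixed gas pressure. The harmonic count on that footing stands at a barrier of 19.6 kcal/mol at ωB97M-V/def2-TZVP//B3LYP-D3(BJ)/def2-SVP in the gas phase, in free energy (harmonic, 1 M), above the separated molecules. The count with low modes after Grimme comes to a barrier of 19.7 kcal/mol at ωB97M-V/def2-TZVP//B3LYP-D3(BJ)/def2-SVP in the gas phase, in free energy (low modes after Grimme, 1 M), above the separated molecules.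

One question remains: counted from where? Taken from the complex, the electronic climb is a barrier of 16.6 kcal/mol at ωB97M-V/def2-TZVP//B3LYP-D3(BJ)/def2-SVP in the gas phase, in electronic energy, above the complex of the two partners. In free energy, the same starting point carries a barrier of 16.5 kcal/mol at ωB97M-V/def2-TZVP//B3LYP-D3(BJ)/def2-SVP in the gas phase, in free energy (low modes after Grimme, 1 M), above the complex of the two partners.

Where does the step lead? The step delivers a reaction energy of -18.4 kcal/mol at ωB97M-V/def2-TZVP//B3LYP-D3(BJ)/def2-SVP in the gas phase, in electronic energy, between the separate, relaxed molecules of the two sides. The blind forecast of -24.0 kcal/mol for the reaction energy in electronic energy between the separate, relaxed molecules of the two sides at ωB97M-V/def2-TZVP//B3LYP-D3(BJ)/def2-SVP in the gas phase proved 5.6 kcal/mol too low. The path has a reaction energy of -14.0 kcal/mol at ωB97M-V/def2-TZVP//B3LYP-D3(BJ)/def2-SVP in the gas phase, in electronic energy, between the minima at the two ends of the path. The calculation also reports a reaction energy of -13.0 kcal/mol at B3LYP-D3(BJ)/def2-SVP in the gas phase, in electronic energy, between the minima at the two ends of the path.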